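`c1ccc([CH:9]=[N+:8]=[N-:1])cc1.FC(F)(F)[C:2]#[CH:7]>>FC(F)(F)[C:2]1=[CH:7][C@@H:9](c2ccccc2)[N:8]=[N:1]1`

`CC[CH:9]=[N+:8]=[N-:1].FC(F)(F)[C:2]#[CH:7]>>CC[C@H:9]1[N:8]=[N:1][C:2](C(F)(F)F)=[CH:7]1`

Taken from left to right as drawn, each of the two reactions is a 1,3-dipolar cycloaddition of a diazo compound to an alkyne.

Both reactions use the same alkyne, with a trifluoromethyl group on C2 and a hydrogen on C7, and both use a diazo compound built on the chain C9, N8, N1, with one hydrogen on C9, the positive formal charge on N8 and the negative one on N1. On the left-hand side of the phenyl member stand the alkyne and the diazo compound carrying phenyl, as two separate molecules. The left-hand side of the ethyl member has the alkyne and the diazo compound carrying ethyl. The right-hand side of each member is a single neutral molecule with a five-membered ring of C9, N8, N1, C2 and C7.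

Two bonds are new on the right: C9-C7 and N1-C2. No link between two atoms is gone altogether, and no atom has left. C9-N8 is double on the left and single on the right, C7-C2 is triple on the left and double on the right, and the formal charges on N8 and N1 have disappeared.

The one group that is changed is the substituent on C9: phenyl in the phenyl member, ethyl in the ethyl member. On both sides it is bonded directly to C9, an atom whose bonds change. On the right-hand side, that places it on the ring carbon between N8 and C7.

A reaction energy is, for both members, the difference between the separate, relaxed molecules of the two sides, left-hand side subtracted from right-hand side; at neither level is a structure relaxed again: reactants and products stand as optimised at B3LYP-D3(BJ)/def2-SVP; lower means more negative or less positive, and a lower member is named only where the two differ by more than 1.0 kcal/mol; only the level changes; the reaction energies stay electronic and in the gas phase.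

At B3LYP-D3(BJ)/def2-SVP the phenyl member shows a reaction energy of -53.0 kcal/mol, the ethyl member one of -61.0 kcal/mol, so that the ethyl member lies 8.0 kcal/mol lower.

The phenyl member has a reaction energy of -57.3 kcal/mol at ωB97M-V/def2-TZVP, the ethyl member one of -63.7 kcal/mol, so that the ethyl member lies 6.4 kcal/mol lower.

The ethyl member's reaction energy less the phenyl member's equals the energy of an exchange on paper, in which the ethyl member's reaction runs forwards and the phenyl member's backwards.

Putting ωB97M-V/def2-TZVP in place of B3LYP-D3(BJ)/def2-SVP shifts the phenyl member's reaction energy by -4.3 kcal/mol and the ethyl member's by -2.7 kcal/mol; the difference was -8.0 kcal/mol and becomes -6.4 kcal/mol: a change of 1.6 kcal/mol.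

In this class, where 566 pairs of 491 reactions are counted, 0.5 kcal/mol is the median size of a difference's change, 2.5 kcal/mol that of a reaction energy's shift; in eight pairs out of ten the change is 1.4 kcal/mol or less; 448 pairs can be ranked at B3LYP-D3(BJ)/def2-SVP, and at ωB97M-V/def2-TZVP the ranking is unchanged in 405, reversed in 11 and lost, as too close, in 32; this pair is one of the pairs counted for the class.

On a further pair from this class, the difference at B3LYP-D3(BJ)/def2-SVP serves as the estimate at ωB97M-V/def2-TZVP, to within 1.4 kcal/mol eight times out of ten; the ranking is kept in 405 of 448 ranked pairs; single reaction energies are shifted at least twice as much, 2.5 kcal/mol against 0.5 kcal/mol in the median; agreement between the two settings is counted; the accuracy of either level is a separate matter.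

This pair's own difference changes by 1.6 kcal/mol between the two settings, outside the rule's 1.4 kcal/mol; at B3LYP-D3(BJ)/def2-SVP as at ωB97M-V/def2-TZVP, the lower reaction energy belongs to the ethyl member.

How often such an estimate holds was counted on some computed cases of the class; for further cases it may hold less often.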